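`C=[N:6][C@H:8](C)[C:3](C)(O)[OH:7]`

Notes to self on this one. C3 carries a methyl group and two hydroxyl groups, one of them O7. Its neighbour C8 carries a methyl group, a hydrogen and the imine nitrogen N6, and the far end of that imine is a methylene. The reaction as drawn: `C=[N:6][C@H:8](C)[C:3](C)(O)[OH:7]>>C=[N:6][C@@:3](C)(O)[C@H:8](C)[OH:7]`.

So N6 and O7 swap carbons. C3-N6 and C8-O7 form, C3-O7 and C8-N6 break, and the reacting atoms C3, C8, N6 and O7 make a ring of four atoms at the transition state.

The forecaster reasoned that the second hydroxyl on C3 would ease the loss of O7. It thought nitrogen would be the better bridging atom. N6 was expected to lean over toward C3 while C8-N6 stayed largely intact. The forecaster expected C3-N6 to form and C3-O7 to break first, with C8-N6 and C8-O7 catching up after the transition state. The path should then run in two stages, with nitrogen bridging in the first and oxygen transfer in the second. Reactant and product were expected to be of similar stability, so the transition state should sit near the middle of the path. The forecaster judged that the four-atom geometry would make the step costly, and it reasoned that the hydroxyl on C3 and the bridging nitrogen would bring the barrier below that of a bare double shift.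

Now the calculation. What follows is electronic energy at B3LYP-D3(BJ)/def2-SVP in the gas phase wherever nothing else is named, with each barrier counted from the minimum at the reactant end of the path. By bond order is meant the Wiberg bond order in the IAO basis.

Four bonds to watch: C3-O7, C8-N6, C3-N6 and C8-O7. 3% into the stretch of the path in which the bonds change, the electronic energy at B3LYP-D3(BJ)/def2-SVP in the gas phase stands at 26.8 kcal/mol above the minimum at the reactant end of the path; C3-N6 is 2.53 Å long (bond order 0.01), C8-O7 is 2.33 Å long (0.02), C3-O7 is 1.64 Å long (0.82), C8-N6 is 1.63 Å long (0.91).

At C3, which goes first, the old bond to O7 or the new one to N6? Along the path C3-O7 changes before C3-N6. And at N6, the old bond to C8 or the new one to C3? Along the path C8-N6 changes before C3-N6. The forecast that C3-N6 would form while C8-N6 stayed largely intact does not hold. On the sequence of the forming bonds, the blind forecast that C3-N6 would change before C8-O7 along the path has the numbers leaning against it: they put C8-O7 ahead past the saddle point, though not by enough on every measure for a firm call. The forecast that the path would run in two stages does not hold: the path has a single stage.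

Where does the transition state lie? The transition state lies at 47% of the stretch of the path in which the bonds change. The blind forecast that the transition state would be central holds: the four forming and breaking bonds have made 50% of their change in bond order at the transition state, on average: by that measure (under 40% early, over 60% late) it is central; where it lies on the way, in per cent of the stretch, is another measure.

How high is the saddle point? The calculation gives a barrier of 97.3 kcal/mol in electronic energy above the minimum at the reactant end of the path at ωB97M-V/def2-TZVP//B3LYP-D3(BJ)/def2-SVP in the gas phase. On the path itself the figure is a barrier of 91.2 kcal/mol in electronic energy above the minimum at the reactant end of the path at B3LYP-D3(BJ)/def2-SVP in the gas phase. The blind forecast of 48.0 kcal/mol for the barrier in electronic energy above the minimum at the reactant end of the path at B3LYP-D3(BJ)/def2-SVP in the gas phase was 43.2 kcal/mol too low.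

Past the saddle point, the bonds to look at are C3-N6 and C8-O7. 75% into the stretch of the path in which the bonds change, the electronic energy at B3LYP-D3(BJ)/def2-SVP in the gas phase stands at 55.5 kcal/mol above the minimum at the reactant end of the path; C3-N6 is 2.10 Å long (bond order 0.60), C8-O7 is 1.60 Å long (0.84), C3-O7 is 2.23 Å long (0.04), C8-N6 is 2.42 Å long (0.03).

The point at 75% of that stretch is not the path's end: its energy stands 55.9 kcal/mol above the minimum at the product end of the path. The whole step has a reaction energy in electronic energy between the minima at the two ends of the path at B3LYP-D3(BJ)/def2-SVP in the gas phase that comes to -0.4 kcal/mol.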